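`CO[c:7]1[cH:3][cH:5]o[cH:8]1.C[CH:4]=[O:1]>>CO[C:7]1=[CH:3][C@@H:5]2O[C@H:8]1[C@@H:4](C)[O:1]2`

`CO[c:7]1[cH:3][cH:5]o[cH:8]1.CC[CH:4]=[O:1]>>CC[C@H:4]1[C@H:8]2O[C@H:5]([CH:3]=[C:7]2OC)[O:1]1`

Each of the two reactions drawn here, read from left to right, is a hetero-Diels-Alder reaction of a diene with a heterodienophile.

The single change between the two structures sits on C4: the methyl member has a methyl group there, the ethyl member an ethyl group. The methyl member starts from acetaldehyde, the ethyl member from propanal, and both start from the same furan. That furan is a five-membered ring with a methoxy group on C7; its ring oxygen links C5 and C8, and the carbons C8, C7, C3 and C5 make up the diene. The aldehyde brings its carbon C4 and its oxygen O1. In both reactions two bonds form, C8-C4 and C5-O1, and no bond breaks outright. C4-O1 drops to a single bond. C3-C5 and C8-C7 each drop to a single bond, and C7-C3 rises to a double bond. The changed group therefore stands on an atom that takes a new bond. Each product is a bridged bicycle: a new six-membered ring runs through C8, C4, O1, C5, C3 and C7, the old furan oxygen bridges C5 and C8, and the methoxy group stays on C7.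

Electronic energy and the gas phase hold for every barrier here; a gap is called only where it is larger than 1.0 kcal/mol; each structure is the one optimised at B3LYP-D3(BJ)/def2-SVP, whatever the level of its energy; a barrier means, for both members, the height above the separated molecules. Each member's transition state is the exo one; the endo paths are not compared here.

The methyl member's barrier stands at 19.4 kcal/mol and the ethyl member's at 20.5 kcal/mol at B3LYP-D3(BJ)/def2-SVP: the methyl member has the lower one, by 1.1 kcal/mol.

At ωB97M-V/def2-TZVP one finds a barrier of 20.9 kcal/mol for the methyl member and of 21.7 kcal/mol for the ethyl member, a gap of 0.8 kcal/mol: too close to call.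

Going from B3LYP-D3(BJ)/def2-SVP to ωB97M-V/def2-TZVP, the barrier of the methyl member moves by +1.5 kcal/mol, that of the ethyl member by +1.2 kcal/mol; taken as the ethyl member's barrier less the methyl member's, the gap is +1.1 kcal/mol at B3LYP-D3(BJ)/def2-SVP and +0.8 kcal/mol at ωB97M-V/def2-TZVP, a move of 0.3 kcal/mol.

For the 509 pairs counted in this class, which 516 reactions make up, a single barrier moves by a median of 5.1 kcal/mol, the gap of a pair by a median of 0.5 kcal/mol, signs left aside; eight of ten gaps keep within 0.9 kcal/mol; of the 357 pairs whose gap is called at B3LYP-D3(BJ)/def2-SVP, the order is kept at ωB97M-V/def2-TZVP by 331, turned round by 1 and too close to call for 25; the count holds this pair too.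

Turning to a further pair of the class, take the gap at B3LYP-D3(BJ)/def2-SVP as the estimate of the gap at ωB97M-V/def2-TZVP, usually to within 0.9 kcal/mol; the barriers themselves move at least twice as far: 5.1 kcal/mol in the median against 0.5 kcal/mol; how true either level is lies outside these numbers.

With 0.3 kcal/mol, the move of this pair's gap lies within the 0.9 kcal/mol that eight of ten keep; the order of the two is called at B3LYP-D3(BJ)/def2-SVP and too close to call at ωB97M-V/def2-TZVP.

How often such an estimate holds was counted on some computed cases of the class; for further cases it may hold less often.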